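Start with what is drawn. The ketene `O=[C:8]=[C:7](Cl)Cl` has two chlorines on C7, and C8 is its carbonyl carbon, bonded to C7 on one side and to oxygen on the other. The alkyne `CC[C:6]#[C:9]C1OCCO1` has an ethyl group on C6 and a ring on C9. That ring has five members, two of them oxygen atoms, and the carbon that joins it to the triple bond carries both oxygens. Call the ethyl on C6 the lighter group and the oxygen ring on C9 the heavier group. The two ends of the triple bond carry different groups, so the ketene can join the alkyne in two ways.

One way is drawn here: `O=[C:8]=[C:7](Cl)Cl.CC[C:6]#[C:9]C1OCCO1>>CC[C:6]1=[C:9](C2OCCO2)[C:7](Cl)(Cl)[C:8]1=O`. On this route C8-C6 forms and C7-C9 forms, giving `CCC1=C(C2OCCO2)C(Cl)(Cl)C1=O`. The other way is `O=[C:8]=[C:7](Cl)Cl.CC[C:6]#[C:9]C1OCCO1>>CC[C:6]1=[C:9](C2OCCO2)[C:8](=O)[C:7]1(Cl)Cl`. There C8-C9 forms and C7-C6 forms, giving `CC[C:6]1=[C:9](C2OCCO2)[C:8](=O)[C:7]1(Cl)Cl`. Two bonds form on each route, and each product holds a four-membered ring with a carbonyl group and a carbon-carbon double bond in it. In the first product the carbon bearing the ethyl group is bonded to the carbonyl carbon. In the second product that same carbon is bonded to the carbon with the two chlorines. On both routes C7-C8 drops to a single bond. As drawn, C6-C9 is triple in the alkyne and double in either product. The chlorines and the oxygen ring stay on their carbons on both sides of the arrow, and no hydrogen moves.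

That leaves the open questions. How long are the two new bonds at each transition state, and which has come further? How high is each barrier? What charges do the reacting carbons carry on the way through? One convention comes ahead of all that: the charges are IAO charges and the bond orders are of Wiberg's kind, in the IAO basis, at B3LYP-D3(BJ)/def2-SVP.

Now the geometries. For the route joining C8 to C6, the optimised structure has 2.78 Å for C7-C9 and 1.74 Å for C8-C6 at the transition state of the lighter-group carbon to carbonyl carbon path. For the route joining C8 to C9, the optimised structure has 2.91 Å for C7-C6 and 1.85 Å for C8-C9 at the transition state of the heavier-group carbon to carbonyl carbon path.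

Next come the heights of the two passes. For everything that follows, the level is ωB97M-V/def2-TZVP//B3LYP-D3(BJ)/def2-SVP in the gas phase, the energies are given in electronic energy and a barrier is counted from the separated molecules, unless something else is named. Going from the lighter-group carbon to carbonyl carbon path to the heavier-group carbon to carbonyl carbon path lowers the barrier in electronic energy above the separated molecules at ωB97M-V/def2-TZVP//B3LYP-D3(BJ)/def2-SVP in the gas phase by 2.9 kcal/mol, from 12.6 kcal/mol to 9.7 kcal/mol. With both numbers standing, the heavier-group carbon to carbonyl carbon path is favoured over the lighter-group carbon to carbonyl carbon path, of the paths computed. And where do the two products end up? In the calculation, the reaction energy in electronic energy between the separate, relaxed molecules of the two sides at ωB97M-V/def2-TZVP//B3LYP-D3(BJ)/def2-SVP in the gas phase on the lighter-group carbon to carbonyl carbon path, -58.9 kcal/mol, and that on the heavier-group carbon to carbonyl carbon path, -59.4 kcal/mol, are about the same.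

What tells the two transition states apart? Start with the bonds on each route. At the transition state of the lighter-group carbon to carbonyl carbon path, C7-C9 is less advanced than C8-C6. On the other route, C8-C9 is further along than C7-C6 at the transition state of the heavier-group carbon to carbonyl carbon path. How far along the reaction do these structures stand? The transition state is early in both paths. A second pair of barriers comes from the method used for the geometries: the barrier in electronic energy above the separated molecules at B3LYP-D3(BJ)/def2-SVP in the gas phase on the heavier-group carbon to carbonyl carbon path, 3.2 kcal/mol, is lower than that on the lighter-group carbon to carbonyl carbon path, 5.5 kcal/mol.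

The charges are the last thing to read. On the alkyne carbons, the route joining C8 to C6 shows a charge of 0.02 e on C6 at the transition state of the lighter-group carbon to carbonyl carbon path and a charge of 0.04 e on C9. The route joining C8 to C9 shows a charge of -0.07 e on C9 at the transition state of the heavier-group carbon to carbonyl carbon path and a charge of 0.10 e on C6. At the carbonyl carbon, the charge on C8 at the transition state of the lighter-group carbon to carbonyl carbon path, 0.29 e, is more negative than that at the transition state of the heavier-group carbon to carbonyl carbon path, 0.33 e. At the carbon with the two chlorines, the charge on C7 at the transition state of the heavier-group carbon to carbonyl carbon path, -0.23 e, is more negative than that at the transition state of the lighter-group carbon to carbonyl carbon path, -0.19 e. Does the charge on C7 at the transition state go along with the barrier in this pair?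

In this pair the lower barrier in electronic energy above the separated molecules at ωB97M-V/def2-TZVP//B3LYP-D3(BJ)/def2-SVP in the gas phase goes with the more negative charge on C7 at the transition state.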